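What happens to the atoms when this nitrone meets this imine, and how high is the barrier of the step?

Start with the drawing, `CC(=O)/[CH:8]=[N+:3](/C)[O-:2].COC[N:5]=[CH2:4]>>COC[N:5]1[C@@H:8](C(C)=O)[N:3](C)[O:2][CH2:4]1`, and with what sits at the reacting atoms. On the left, C8 of the nitrone carries an acetyl group and one hydrogen and is double-bonded to N3. N3 carries a methyl group and O2, with a formal positive charge on N3 and a formal negative charge on O2. In the imine, C4 is a methylene end, double-bonded to N5, and N5 carries a methoxymethyl group.

As drawn, from left to right, this step is a 1,3-dipolar cycloaddition of a nitrone to an imine.

Two bonds form: C8-N5 and O2-C4. C8-N3 drops to a single bond, and N5-C4 drops to a single bond. In the product `COC[N:5]1[CH2:4][O:2][N:3](C)[C@@H:8]1C(C)=O`, a five-membered ring of N5, C8, N3, O2 and C4 is new: C8 bears the acetyl group, its hydrogen and the new bond to N5, C4 is a methylene linking O2 and N5, and the formal charges on N3 and O2 are gone.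

B3LYP-D3(BJ)/def2-SVP, gas phase, for energies, geometries and harmonic frequencies alike; in this class two molecules meet at the saddle point, and both barriers count from the separated molecules.

Zero-point energy is what a molecule's vibrations keep at absolute zero; a barrier takes in its change from starting point to saddle point.

A correction of +1.6 kcal/mol leads from this step's barrier of 6.8 kcal/mol in electronic energy to 8.4 kcal/mol with zero-point energy.

64 steps of the class are counted: their median correction is +2.0 kcal/mol, and four of five run from +1.6 kcal/mol to +2.2 kcal/mol; this step's correction lies at the lower end of that range.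

To estimate a further step of this class, add 2.0 kcal/mol to its electronic barrier and expect to be within 0.4 kcal/mol, as for at least four in five counted steps.

Here: 6.8 kcal/mol plus 2.0 kcal/mol makes 8.8 kcal/mol, against 8.4 kcal/mol computed: 0.4 kcal/mol apart, inside the margin.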